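Let us start with what is drawn. We have `C[O-:6]`, a methyl group on an oxygen, O6, that carries the formal negative charge, and `C=C[CH2:9][Br:4]`, where C9 is a methylene carbon with Br4 on one side and a vinyl group on the other. In the step, written out as `C[O-:6].C=C[CH2:9][Br:4]>>C=C[CH2:9][O:6]C.[Br-:4]`, O6-C9 forms and C9-Br4 breaks, and the charge ends on bromine in `[Br-]` beside the ether `C=CCOC`.

Before any number, what would one say from the drawing alone? The forecaster reasoned that the vinyl group next to the reacting carbon should spread the partial charges at the saddle point and ease the climb. It thought that a primary carbon would offer the nucleophile an open approach. The forecaster argued that the polar medium would hold on to the small anion and make the climb steeper, but that the charge would only be handed from oxygen to bromine and no new charge would be made. For the reaction energy, the forecaster expected a gain from trading the bond to bromine for a stronger bond to oxygen, and it expected a further gain from a localised anion becoming a large, diffuse one.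

Now we need a convention: the level is ωB97M-V/def2-TZVP//B3LYP-D3(BJ)/ma-def2-SVP (with p functions on hydrogen) in a conductor-like polarizable continuum model of acetonitrile and the energies are given in electronic energy, unless something else is named; a barrier is counted from the separated molecules; the geometries were optimised in that medium too. On those terms the saddle point comes with a 1.4 kcal/mol barrier in electronic energy above the separated molecules at ωB97M-V/def2-TZVP//B3LYP-D3(BJ)/ma-def2-SVP (with p functions on hydrogen) in a conductor-like polarizable continuum model of acetonitrile. The blind forecast of 13.0 kcal/mol for the barrier in electronic energy above the separated molecules at ωB97M-V/def2-TZVP//B3LYP-D3(BJ)/ma-def2-SVP (with p functions on hydrogen) in a conductor-like polarizable continuum model of acetonitrile was 11.6 kcal/mol too high. For the two ends of the step we find a reaction energy of -55.7 kcal/mol in electronic energy between the separate, relaxed molecules of the two sides at ωB97M-V/def2-TZVP//B3LYP-D3(BJ)/ma-def2-SVP (with p functions on hydrogen) in a conductor-like polarizable continuum model of acetonitrile. As to that energy, the blind forecast of -25.0 kcal/mol for the reaction energy in electronic energy between the separate, relaxed molecules of the two sides at ωB97M-V/def2-TZVP//B3LYP-D3(BJ)/ma-def2-SVP (with p functions on hydrogen) in a conductor-like polarizable continuum model of acetonitrile was 30.7 kcal/mol too high.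

That was one way of quoting the climb, and we can walk through the kinds of energy. With the vibrational ground level included, going from electronic energy to electronic energy with zero-point energy at B3LYP-D3(BJ)/ma-def2-SVP (with p functions on hydrogen) in a conductor-like polarizable continuum model of acetonitrile moves the barrier, counted from the separated molecules, by 0.4 kcal/mol, which counts as about the same. The enthalpy of activation is the difference in heat content between the saddle point and the starting point, that is, electronic energy plus zero-point and thermal terms. Here going from electronic energy to enthalpy at B3LYP-D3(BJ)/ma-def2-SVP (with p functions on hydrogen) in a conductor-like polarizable continuum model of acetonitrile moves the barrier, counted from the separated molecules, by 0.4 kcal/mol, which counts as about the same. The free energy is the next kind: going from electronic energy to free energy (harmonic, 1 atm) at B3LYP-D3(BJ)/ma-def2-SVP (with p functions on hydrogen) in a conductor-like polarizable continuum model of acetonitrile raises the barrier, counted from the separated molecules, by 9.7 kcal/mol. With the low modes treated after Grimme, the calculation has an 11.6 kcal/mol barrier in free energy (low modes after Grimme, 1 atm) above the separated molecules at ωB97M-V/def2-TZVP//B3LYP-D3(BJ)/ma-def2-SVP (with p functions on hydrogen) in a conductor-like polarizable continuum model of acetonitrile. Changing the standard state leaves us with a 9.7 kcal/mol barrier in free energy (low modes after Grimme, 1 M) above the separated molecules at ωB97M-V/def2-TZVP//B3LYP-D3(BJ)/ma-def2-SVP (with p functions on hydrogen) in a conductor-like polarizable continuum model of acetonitrile.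

Then there is the question of where we start counting. The two partners can form a complex ahead of the saddle point, and from there we get a 3.8 kcal/mol barrier in electronic energy above the complex of the two partners at ωB97M-V/def2-TZVP//B3LYP-D3(BJ)/ma-def2-SVP (with p functions on hydrogen) in a conductor-like polarizable continuum model of acetonitrile. In free energy the same starting point yields a 5.0 kcal/mol barrier in free energy (low modes after Grimme, 1 atm) above the complex of the two partners at ωB97M-V/def2-TZVP//B3LYP-D3(BJ)/ma-def2-SVP (with p functions on hydrogen) in a conductor-like polarizable continuum model of acetonitrile.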